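`CC(C)/[CH:7]=[S+:3]/[O-:6].C[C:9]#[CH:5]>>CC(C)[C@@H:7]1[S:3][O:6][CH:5]=[C:9]1C`

`CC(C)/[CH:7]=[S+:3]/[O-:6].c1csc([C:9]#[CH:5])c1>>CC(C)[C@@H:7]1[S:3][O:6][CH:5]=[C:9]1c1cccs1`

One class holds both reactions shown: taken from left to right as drawn, either one is a 1,3-dipolar cycloaddition of a sulfine (a thiocarbonyl oxide) to an alkyne.

The two reactions differ in one group: the methyl member carries a methyl group on C9 of the alkyne, and the 2-thienyl member carries a 2-thienyl group on that atom. The left-hand side of each reaction has two separate molecules. One is the same sulfine in both members, with an isopropyl group on C7, a double bond between C7 and S3, a positive formal charge on S3 and a negative formal charge on O6. The other is a terminal alkyne, with a triple bond between C9 and C5. The right-hand side of each reaction has one molecule, a ring of five atoms: C7, S3, O6, C5 and C9 in that sequence. In both reactions, C7-C9 and O6-C5 are new bonds on the right-hand side. C7-S3 drops to a single bond, the triple bond C9-C5 is a double bond in the ring, and the formal charges on S3 and O6 are gone. The varied group is bonded directly to C9 on both sides, so it stands on an atom whose bonds change: an alkyne carbon on the left, and on the right a ring carbon bonded to C7 and C5.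

Right-hand side less left-hand side, taken between the separate, relaxed molecules of the two sides: that is either member's reaction energy; a difference of 1.0 kcal/mol or less is too close to call; above that, the lower reaction energy is the more negative or less positive one; what is compared throughout is the electronic reaction energy at B3LYP-D3(BJ)/def2-SVP; the structures of reactants and products were optimised once, in the gas phase, and both media use them.

For the reaction energy in the gas phase the calculation returns -64.0 kcal/mol for the methyl member and -66.5 kcal/mol for the 2-thienyl member; the difference comes to 2.5 kcal/mol, and the lower value belongs to the 2-thienyl member.

In a conductor-like polarizable continuum model of toluene, -61.2 kcal/mol is computed as the reaction energy of the methyl member, -64.0 kcal/mol as that of the 2-thienyl member; the difference comes to 2.8 kcal/mol, and the lower value belongs to the 2-thienyl member.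

Run the 2-thienyl member's reaction forwards and the methyl member's backwards, on paper: the energy of that exchange is the 2-thienyl member's reaction energy less the methyl member's.

Between the gas phase and the conductor-like model of toluene the shifts in reaction energy are +2.8 kcal/mol for the methyl member, +2.5 kcal/mol for the 2-thienyl member; that takes the difference from -2.5 kcal/mol to -2.8 kcal/mol: a change of 0.3 kcal/mol.

From 461 reactions of this class 566 pairs were formed and counted: a pair's difference changes by a median of 0.3 kcal/mol, against 2.5 kcal/mol for a reaction energy alone, both as sizes; in eight pairs out of ten the change is 0.5 kcal/mol or less; 435 pairs can be ranked in the gas phase, and in the conductor-like model of toluene the ranking is unchanged in 422, reversed in none and lost, as too close, in 13; that count includes this pair.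

If a further pair from the class is to be judged, the difference in the gas phase serves as the estimate in the conductor-like model of toluene, to within 0.5 kcal/mol eight times out of ten; in 422 of the 435 ranked pairs the lower member stays the same; the 0.3 kcal/mol of a difference compares with 2.5 kcal/mol for a reaction energy on its own: at least double; the 0.5 kcal/mol reflects how the differences scatter, not how accurate the continuum model is.

For this pair the rule is off by 0.3 kcal/mol, a miss within the 0.5 kcal/mol that covers eight pairs in ten; the 2-thienyl member stays the lower member, in the gas phase and in the conductor-like model of toluene.

How often such an estimate holds was counted on some computed cases of the class; for further cases it may hold less often.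

The def2-SVP basis is too small for the bonds of oxidised sulfur. On the same geometries the more reliable ωB97M-V/def2-TZVP gives gas-phase reaction energies of -50.9 kcal/mol for the methyl member and -53.2 kcal/mol for the 2-thienyl member.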